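`CN(C)C(=O)[C:8]1=[CH:1][CH:10]=[CH:9][CH2:2][S:3](=O)(=O)[CH2:7]1`

Two methylene carbons, C2 and C7, are bonded to the sulfonyl sulfur S3 in the step in front of you: `CN(C)C(=O)[C:8]1=[CH:1][CH:10]=[CH:9][CH2:2][S:3](=O)(=O)[CH2:7]1>>CN(C)C(=O)[C:8](/[CH:1]=[CH:10]\[CH:9]=[CH2:2])=[CH2:7].O=[S:3]=O`. As drawn, from left to right, this step is a cheletropic loss of sulfur dioxide from a 2,7-dihydrothiepine 1,1-dioxide to a hexa-1,3,5-triene whose middle double bond is cis along the chain. What else is attached to those two carbons? C2 has the ring carbon C9 as its other heavy neighbour, and C7 has C8, which carries the dimethylamide group through its carbonyl carbon. And the rest of the seven-membered ring of `CN(C)C(=O)[C:8]1=[CH:1][CH:10]=[CH:9][CH2:2][S:3](=O)(=O)[CH2:7]1`? You find double bonds between C8 and C1 and between C9 and C10, with a single bond joining C1 to C10; C1, C9 and C10 each bear one hydrogen. Which bonds have to change? C2-S3 and C7-S3 break, and S3 departs with its two oxygens as sulfur dioxide, `O=S=O`. The ring opens to the chain `[CH2:2]=[CH:9]/[CH:10]=[CH:1]\[C:8](=[CH2:7])C(=O)N(C)C`, in which C2 and C7 are terminal methylene carbons. There C2-C9, C10-C1 and C8-C7 each rise to a double bond, while C9-C10 and C1-C8 each drop to a single bond. The geometries come from B3LYP-D3(BJ)/def2-SVP; the barriers, electronic energies in the gas phase, count from the reactant at its lowest located minimum. 19.6 kcal/mol at B3LYP-D3(BJ)/def2-SVP, 35.9 kcal/mol at ωB97M-V/def2-TZVP: this step's barrier moves by +16.3 kcal/mol between the two. Eight of ten of the 137 steps of its class computed alike show a move between +16.2 kcal/mol and +17.3 kcal/mol, with a median of +16.9 kcal/mol: this step lies inside that span. What carries over to a next step computed alike is the barrier at B3LYP-D3(BJ)/def2-SVP plus the class's median, with an allowance of 0.7 kcal/mol, as an estimate of the barrier at ωB97M-V/def2-TZVP: for eight of ten or more of the counted steps the allowance was enough. Taken as it is, this step's barrier at B3LYP-D3(BJ)/def2-SVP misses the one at ωB97M-V/def2-TZVP by 16.3 kcal/mol; with the median added the sum reads 36.5 kcal/mol and misses by 0.6 kcal/mol: within the allowance. This step belongs to the 137 steps counted.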